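Start with the drawing: `C[C:6]#[N+:2][CH2-:9].COC(=O)C[C:8](C)=[CH2:3]>>COC(=O)C[C@@:8]1(C)[CH2:9][N:2]=[C:6](C)[CH2:3]1`. On one side is `[CH2-:9][N+:2]#[C:6]C`, with a methyl group on C6, N2 in the middle and a methylene end at C9. On the other side is the alkene `[CH2:3]=[C:8](C)CC(=O)OC`: C3 is a terminal methylene, and C8 carries a methyl group plus the group that varies. The second member swaps that alkene for `C=C(C)C1CCC1`.

Two bonds form, C6-C3 and C9-C8, C3-C8 drops to a single bond, and N2-C6 drops from a triple to a double bond. The product `COC(=O)C[C@@:8]1(C)[CH2:9][N:2]=[C:6](C)[CH2:3]1` is a five-membered ring. The one change sits directly on C8, an atom that gains a bond: (methoxycarbonyl)methyl in one member, cyclobutyl in the other. In the first, a methylene links C8 to the ester group. In the second, a ring carbon is bonded straight to C8.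

The forecaster reasoned that the ester's inductive pull would drain some density from the double bond. It thought this would make the alkene a better partner for an electron-rich dipole. The cyclobutyl group was thought to be a weak donor that would weaken that interaction. Its two ring methylenes flanking the attachment point should get in the way where C9-C8 forms. The forecaster expected both effects to point the same way, toward a lower barrier for the ester-bearing member. It expected neither effect to be large, since a methylene would insulate the ester.

Energies are given in electronic energy at ωB97M-V/def2-TZVP//B3LYP-D3(BJ)/def2-SVP in the gas phase and a barrier is counted from the separated molecules, unless something else is named. The blind forecast that the (methoxycarbonyl)methyl member would have the lower barrier holds: the barrier in electronic energy above the separated molecules at ωB97M-V/def2-TZVP//B3LYP-D3(BJ)/def2-SVP in the gas phase for the cyclobutyl member, 9.4 kcal/mol, is higher than that for the (methoxycarbonyl)methyl member, 8.2 kcal/mol. In the calculation, the barrier in electronic energy above the separated molecules at ωB97M-V/def2-TZVP//B3LYP-D3(BJ)/def2-SVP in the gas phase of the cyclobutyl member lies 1.2 kcal/mol above that of the (methoxycarbonyl)methyl member. The blind forecast of 2.0 kcal/mol for the gap by which the (methoxycarbonyl)methyl member would lie below the other, both barriers taken in electronic energy above the separated molecules at ωB97M-V/def2-TZVP//B3LYP-D3(BJ)/def2-SVP in the gas phase, came out 0.8 kcal/mol too large, which counts as a hit.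

Now each transition state. C9-C8 is the bond on the changed carbon, and C6-C3 is the other one to ask about. Bond orders are Wiberg bond orders in the IAO basis, at B3LYP-D3(BJ)/def2-SVP. Taking the ester-bearing member, C6-C3 at the transition state of the (methoxycarbonyl)methyl member, 2.41 Å, is shorter than C9-C8, 2.53 Å, and C6-C3 and C9-C8 are about equally far along at the transition state of the (methoxycarbonyl)methyl member. Over on the cyclobutyl side, C6-C3 at the transition state of the cyclobutyl member, 2.41 Å, is shorter than C9-C8, 2.53 Å, and at the transition state of the cyclobutyl member, C6-C3 and C9-C8 are about equally far along. The two members are about the same in the C6-C3 distance, the C9-C8 distance, the share of its change in bond order that C6-C3 has made and the share of its change in bond order that C9-C8 has made, all at the transition state. Along the path, the transition state is early in both members.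

Where the step ends: the reaction energy in electronic energy between the separate, relaxed molecules of the two sides at ωB97M-V/def2-TZVP//B3LYP-D3(BJ)/def2-SVP in the gas phase for the cyclobutyl member, -77.2 kcal/mol, is higher than that for the (methoxycarbonyl)methyl member, -79.8 kcal/mol.

Last check, on the level: the geometry's own functional has a barrier of 5.1 kcal/mol in electronic energy above the separated molecules at B3LYP-D3(BJ)/def2-SVP in the gas phase for the (methoxycarbonyl)methyl member. Beside it stands a barrier of 6.1 kcal/mol in electronic energy above the separated molecules at B3LYP-D3(BJ)/def2-SVP in the gas phase for the cyclobutyl member.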